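`CC(=O)[N-:7]/[N+:2](C)=[N:4]/C.C[C:8]#[CH:6]>>CC(=O)[N:7]1[N:2](C)[N:4](C)[C:8](C)=[CH:6]1`

`C/[N:4]=[N+:2](\C)[N-:7]C(=O)C(F)(F)F.C[C:8]#[CH:6]>>C[N:4]1[N:2](C)[N:7](C(=O)C(F)(F)F)[CH:6]=[C:8]1C`

Read from left to right, both reactions drawn here are of one class: each is a 1,3-dipolar cycloaddition of an azimine to an alkyne.

Same in both, the acetyl member and the trifluoroacetyl member: the alkyne is propyne, with a methyl on C8 and a hydrogen on the terminal C6, and the azimine is a chain of three nitrogens with N2 in the middle. N2 carries a methyl and the formal plus charge, N4 at one end carries a methyl, and N7 at the other end carries the formal minus charge. Two bonds form, N4-C8 and N7-C6, and no bond breaks outright. N4-N2 drops to a single bond, and C8-C6 drops from triple to double. The one group that changes is the acyl group on N7: acetyl in one member, trifluoroacetyl in the other. It sits directly on a reacting atom, N7, which gains a bond; the carbonyl carbon is attached to N7, and the swap itself, three hydrogens for three fluorines, lies on the next carbon along. The products are neutral five-membered rings of N7, N2, N4, C8 and C6, with methyls on N2, N4 and C8, a hydrogen on C6, and the acyl group still on N7.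

The barriers are given in electronic energy, all of them at B3LYP-D3(BJ)/def2-SVP; the zero of both barriers is the separated molecules; each structure is the one optimised in the gas phase, with the solvent model added by a single-point calculation; gaps of 1.0 kcal/mol or less are left uncalled.

In the gas phase one finds a barrier of 8.2 kcal/mol for the acetyl member and of 8.3 kcal/mol for the trifluoroacetyl member, a gap of 0.1 kcal/mol: too close to call.

In a conductor-like polarizable continuum model of toluene the calculation gives 10.0 kcal/mol for the acetyl member and 11.2 kcal/mol for the trifluoroacetyl member; between the two lies a gap of 1.2 kcal/mol, the acetyl member being the lower.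

Between the gas phase and the conductor-like model of toluene the two barriers move by +1.8 kcal/mol (the acetyl member) and +2.9 kcal/mol (the trifluoroacetyl member); taken as the trifluoroacetyl member's barrier less the acetyl member's, the gap is +0.1 kcal/mol in the gas phase and +1.2 kcal/mol in the conductor-like model of toluene, a move of 1.1 kcal/mol.

Over 532 counted pairs, made of 359 reactions of this class, a gap moves by 0.6 kcal/mol in the median where a barrier moves by 2.0 kcal/mol (sizes alone), and by 1.2 kcal/mol or less in eight pairs of ten; where the gap is called in the gas phase, in 355 pairs, the order holds in the conductor-like model of toluene in 325, turns in 2 and is too close to call in 28; the count takes in this pair too.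

If a further pair of this class is in question, the gap in the gas phase carries over to the conductor-like model of toluene as it is, within 1.2 kcal/mol in eight cases of ten; against a gap's 0.6 kcal/mol, a barrier's own median move is 2.0 kcal/mol: twice as much or more; these numbers are on the change of medium alone, not on how true the continuum model is.

Here the gap moves by 1.1 kcal/mol, which is within the allowance of 1.2 kcal/mol; too close to call in the gas phase, the pair's order is called in the conductor-like model of toluene: the acetyl member has the lower barrier.

How often such an estimate holds was counted on some computed cases of the class; for further cases it may hold less often.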